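Question: in `C[S@@:5](=[O:2])[S:1][CH2:7]c1cccc(Cl)c1>>C[S:5][OH:2].Clc1cccc([CH:7]=[S:1])c1`, which bonds between the named atoms are made and broken, and what does each molecule carry at its reacting atoms?

As drawn, from left to right, this step is a syn elimination of a thiosulfinate over five centres, giving a thiocarbonyl compound and a sulfenic acid.

H7-O2 is the one new bond on the product side; H7-C7 and S1-S5 are gone. Beyond these, C7-S1 rises to a double bond and S5-O2 drops to a single bond. In the reactant `C[S@@:5](=[O:2])[S:1][CH2:7]c1cccc(Cl)c1`, S5 is a stereocentre as drawn and has three partners: a methyl group, O2 by a double bond and S1 by a single bond. S1 has two partners, S5 and C7. C7 is a methylene carbon carrying H7, a second hydrogen and a phenyl ring with a chlorine meta to that carbon. H7 passes from C7 to O2. Two molecules stand on the product side. The sulfenic acid `C[S:5][OH:2]` has the methyl group on S5, with S5 singly bonded to O2 and O2 bonded to the former H7; S5 is drawn there with no stereocentre. The thiocarbonyl compound `[S:1]=[CH:7]c1cccc(Cl)c1` has C7 doubly bonded to S1, with the second hydrogen and the chlorophenyl ring on C7; S1 is a terminal atom, with C7 as its one partner.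

Each reaction energy is taken between the separate, relaxed molecules of the two sides; electronic energies in the gas phase are used throughout; both levels are run on one set of geometries, from B3LYP-D3(BJ)/def2-SVP.

At M06-2X/def2-TZVP this step's reaction energy is 17.5 kcal/mol; at ωB97M-V/def2-TZVP it is 19.4 kcal/mol; that is a shift of +1.9 kcal/mol.

Within the class, over 83 counted steps, the shift has a median of +1.5 kcal/mol, eight of ten from +0.9 kcal/mol to +2.0 kcal/mol; this step, one of those counted, lies inside that span.

On a further step of the class, the estimate of the reaction energy at ωB97M-V/def2-TZVP is the value at M06-2X/def2-TZVP plus 1.5 kcal/mol, give or take 0.6 kcal/mol, that span's farthest reach from its median; it is the shift's spread that the margin measures: how near either level comes to the true value is another matter.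

This step by the rule: 17.5 kcal/mol plus 1.5 kcal/mol comes to 19.0 kcal/mol; the calculation at ωB97M-V/def2-TZVP has 19.4 kcal/mol, 0.4 kcal/mol away, inside the margin.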